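Which number is "the barrier" of this step, when one saddle point can be quoted with several?

Let us start from the structures. The reaction as drawn is `COC(=O)[C:8]1([C:2](=[O:4])[N-:9][O:3][C:6](C)=O)CCC1>>COC(=O)[C:8]1([N:9]=[C:2]=[O:4])CCC1.C[C:6](=O)[O-:3]`. The anion on the left holds a four-membered carbon ring. C8 is the ring carbon that bears the methyl ester group and also C2. C2 is a carbonyl carbon, double-bonded to O4 and joined to N9, which carries the formal negative charge. N9 is bonded to O3, and O3 carries the acetyl group through C6. On the right, N9 stands on C8, C2 sits between N9 and O4, and the carboxylate ion departs with O3 and the negative charge. Reading the two sides against each other, C8-N9 forms, while C8-C2 and N9-O3 break.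

As drawn, from left to right, this step is a Lossen rearrangement of an O-acyl hydroxamate anion to an isocyanate and a carboxylate ion.

That leaves three questions open. How high is the saddle point above the reactant? Does the figure stay put from one kind of energy to the next? And from which minimum does the count begin?

First we fix the convention: unless something else is named, barriers are counted from the reactant at its lowest located minimum and given in electronic energy, in a conductor-like polarizable continuum model of water, at ωB97M-V/def2-TZVP//B3LYP-D3(BJ)/ma-def2-SVP (with p functions on hydrogen); the geometries were optimised in that medium too. With that convention, the step has a barrier that comes to 32.9 kcal/mol in electronic energy above the reactant at its lowest located minimum at ωB97M-V/def2-TZVP//B3LYP-D3(BJ)/ma-def2-SVP (with p functions on hydrogen) in a conductor-like polarizable continuum model of water.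

Now we walk through the kinds of energy, beginning from that bare electronic figure. Zero-point energy is the first term to enter. Going from electronic energy to electronic energy with zero-point energy at B3LYP-D3(BJ)/ma-def2-SVP (with p functions on hydrogen) in a conductor-like polarizable continuum model of water lowers the barrier, counted from the reactant at its lowest located minimum, by 2.9 kcal/mol. The step then has a barrier that comes to 30.0 kcal/mol in electronic energy with zero-point energy above the reactant at its lowest located minimum at ωB97M-V/def2-TZVP//B3LYP-D3(BJ)/ma-def2-SVP (with p functions on hydrogen) in a conductor-like polarizable continuum model of water. Enthalpy is next, and here the step has a barrier that comes to 30.6 kcal/mol in enthalpy above the reactant at its lowest located minimum at ωB97M-V/def2-TZVP//B3LYP-D3(BJ)/ma-def2-SVP (with p functions on hydrogen) in a conductor-like polarizable continuum model of water.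

The free energy of activation is the free-energy difference between the saddle point and the reactant, the quantity that enters the rate expression of transition-state theory. In the harmonic treatment, the step has a barrier that comes to 28.7 kcal/mol in free energy (harmonic, 1 atm) above the reactant at its lowest located minimum at ωB97M-V/def2-TZVP//B3LYP-D3(BJ)/ma-def2-SVP (with p functions on hydrogen) in a conductor-like polarizable continuum model of water.

The treatment of the low modes is the next choice. With the low modes handled after Grimme, the step has a barrier that comes to 29.2 kcal/mol in free energy (low modes after Grimme, 1 atm) above the reactant at its lowest located minimum at ωB97M-V/def2-TZVP//B3LYP-D3(BJ)/ma-def2-SVP (with p functions on hydrogen) in a conductor-like polarizable continuum model of water. Going from electronic energy to free energy (low modes after Grimme, 1 atm) at B3LYP-D3(BJ)/ma-def2-SVP (with p functions on hydrogen) in a conductor-like polarizable continuum model of water lowers the barrier, counted from the reactant at its lowest located minimum, by 3.7 kcal/mol.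

The standard state is the last choice. At the other standard state, the harmonic treatment gives a barrier that comes to 28.7 kcal/mol in free energy (harmonic, 1 M) above the reactant at its lowest located minimum at ωB97M-V/def2-TZVP//B3LYP-D3(BJ)/ma-def2-SVP (with p functions on hydrogen) in a conductor-like polarizable continuum model of water, and the treatment after Grimme gives a barrier that comes to 29.2 kcal/mol in free energy (low modes after Grimme, 1 M) above the reactant at its lowest located minimum at ωB97M-V/def2-TZVP//B3LYP-D3(BJ)/ma-def2-SVP (with p functions on hydrogen) in a conductor-like polarizable continuum model of water.

Up to here, every count began at the reactant's lowest minimum. The path has a minimum at its reactant end, and that is a starting point of its own. Back in electronic energy, the step has a barrier that comes to 32.7 kcal/mol in electronic energy above the minimum at the reactant end of the path at ωB97M-V/def2-TZVP//B3LYP-D3(BJ)/ma-def2-SVP (with p functions on hydrogen) in a conductor-like polarizable continuum model of water.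

Where does the step lead? The path ends with a reaction energy that comes to -33.6 kcal/mol in electronic energy between the minima at the two ends of the path at B3LYP-D3(BJ)/ma-def2-SVP (with p functions on hydrogen) in a conductor-like polarizable continuum model of water. It also has a reaction energy that comes to -28.7 kcal/mol in electronic energy between the minima at the two ends of the path at ωB97M-V/def2-TZVP//B3LYP-D3(BJ)/ma-def2-SVP (with p functions on hydrogen) in a conductor-like polarizable continuum model of water.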